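One group separates these two reactions. The acetoxymethyl member runs as `O=[C:6]=[C:8](Cl)Cl.CC(=O)OCC[C:1]#[CH:3]>>CC(=O)OCC[C:1]1=[CH:3][C:8](Cl)(Cl)[C:6]1=O`, and the difluoromethyl member runs as `O=[C:6]=[C:8](Cl)Cl.FC(F)C[C:1]#[CH:3]>>O=[C:6]1[C:8](Cl)(Cl)[CH:3]=[C:1]1CC(F)F`. The partner `O=C=C(Cl)Cl` is the same in both; the alkyne changes, from `C#CCCOC(C)=O` to `C#CCC(F)F`.

Where does the change sit? C1 carries a methylene in both alkynes, and that methylene carries the varied group: acetoxymethyl in one member, difluoromethyl in the other. The two bonds that form are C8-C3 and C6-C1, and neither touches the methylene. The varied group stands further off: it is on no atom that receives a bond, but on a neighbour of one.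

Two questions stay open. Does a group at that remove reach the barrier at all? And does it show at one new bond, at the other, or at neither?

Take the barrier. Here the level is ωB97M-V/def2-TZVP//B3LYP-D3(BJ)/def2-SVP in the gas phase, energies are told in electronic energy and a barrier is measured from the separated molecules, save where something else is named. Across the pair, from the acetoxymethyl member to the difluoromethyl member the barrier in electronic energy above the separated molecules at ωB97M-V/def2-TZVP//B3LYP-D3(BJ)/def2-SVP in the gas phase goes up by 3.4 kcal/mol, from 16.7 kcal/mol to 20.1 kcal/mol.

Now the saddle points, one bond at a time. The methylene with the varied group stands on C1. The bond to ask about next is C6-C1, and beside it C8-C3. How long is each at the transition state? C6-C1 at the transition state of the acetoxymethyl member, 1.72 Å, is shorter than C8-C3, 2.74 Å, and C6-C1 at the transition state of the difluoromethyl member, 1.73 Å, is shorter than C8-C3, 2.76 Å.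

Which of the two new bonds has come further along in each member? The bond orders are of Wiberg's kind, in the IAO basis, at B3LYP-D3(BJ)/def2-SVP. C6-C1 is further along than C8-C3 at the transition state of the acetoxymethyl member, and C6-C1 is further along than C8-C3 at the transition state of the difluoromethyl member.

What do the two members show side by side at the transition state? The two members are about the same in the C8-C3 distance, the C6-C1 distance, the mean share of their change in bond order that the two forming bonds have made and the synchronicity, all at the transition state. Where on the path does that point lie? The transition state is early in both members.

Where does the step end? Both paths close on the drawn ring, with its carbonyl at C6 and its two chlorines on C8. The reaction energy in electronic energy between the separate, relaxed molecules of the two sides at ωB97M-V/def2-TZVP//B3LYP-D3(BJ)/def2-SVP in the gas phase for the difluoromethyl member, -55.0 kcal/mol, is higher than that for the acetoxymethyl member, -56.7 kcal/mol.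

One question remains: how far does the difference between the members hang on the method? The barrier in electronic energy above the separated molecules at B3LYP-D3(BJ)/def2-SVP in the gas phase for the acetoxymethyl member, 8.4 kcal/mol, is lower than that for the difluoromethyl member, 13.1 kcal/mol.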